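What can be read off the drawing before anything is worked out? The step as drawn is `C[C@:2]1(C(F)F)[CH2:4][O:9][C:3]1=O>>C[C:2](C(F)F)=[CH2:4].O=[C:3]=[O:9]`. The reactant `C[C@:2]1(C(F)F)[CH2:4][O:9][C:3]1=O` has a ring of four atoms. C2 carries a methyl group and a difluoromethyl group, and it is bonded to the carbonyl carbon C3 and to the methylene carbon C4. C4 has two hydrogens and is bonded to the ring oxygen O9, which closes the ring back to C3. C3 also carries the carbonyl oxygen. On the right stand the alkene `C=C(C)C(F)F` and carbon dioxide `O=C=O`. The step drawn here, read from left to right, is a loss of carbon dioxide from a beta-lactone ([2+2] cycloreversion to an alkene).

Which bonds must change? C2-C3 breaks and C4-O9 breaks. C2-C4 rises to a double bond, and O9-C3 rises to a double bond. A drawing gives no lengths and no energies; those have to come from the calculation. How far each bond has come at a given point is the thing to establish. By bond order is meant the Wiberg bond order in the IAO basis, by charge the IAO charge.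

What should one look for, from the structures alone? The forecaster reasoned that the ring carbon-oxygen bond was the weaker and more polarised of the two bonds that break. It expected C4-O9 to change earlier along the path than C2-C3. The forecaster expected positive character to build at C4 as that bond stretched. The forecaster concluded that both bonds would stay partly intact at the saddle point, and it expected a path in one stage with no intermediate. The forecaster argued that the difluoromethyl group on C2 would destabilise such positive character. It thought that C4, a bare methylene, would stabilise the cationic end poorly, and it expected the fluorinated group to push the barrier upward. The forecaster reasoned that the bonds would have to stretch before the new double bonds could compensate, and it concluded that the transition state would be central.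

What has to be known now is where the atoms stand on the way across and what each position costs. Barriers are counted from the minimum at the reactant end of the path; unless something else is named they are given in electronic energy, in the gas phase, at B3LYP-D3(BJ)/def2-SVP.

Start with the two bonds that break: how long are they, and how much bond order is left in them, on the way to the top of the climb? At 52% of the stretch of the path in which the bonds change the electronic energy at B3LYP-D3(BJ)/def2-SVP in the gas phase is 39.7 kcal/mol above the minimum at the reactant end of the path, with C2-C3 at 1.83 Å (bond order 0.51), C4-O9 at 2.06 Å (0.30).

Is that the top itself? The saddle point has to be located before any height can be quoted. The transition state comes at 53% of the stretch of the path in which the bonds change. The blind forecast that the transition state would be central holds: judged by how far the bond changes have come, the transition state is central.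

And its height, counted properly? The calculation gives a barrier of 39.8 kcal/mol in electronic energy above the minimum at the reactant end of the path at B3LYP-D3(BJ)/def2-SVP in the gas phase. Beside it stands a barrier of 43.7 kcal/mol in electronic energy above the minimum at the reactant end of the path at ωB97M-V/def2-TZVP//B3LYP-D3(BJ)/def2-SVP in the gas phase. The blind forecast of 45.0 kcal/mol for the barrier in electronic energy above the minimum at the reactant end of the path at B3LYP-D3(BJ)/def2-SVP in the gas phase was 5.2 kcal/mol too high.

Two things need asking about the breaking bonds: which one is further along at the saddle point, and where each passes the midway mark of its change. C4-O9 is further along than C2-C3 at the transition state. C4-O9 is half changed at 43% of the stretch of the path in which the bonds change, and C2-C3 is half changed at 55% of that stretch. On the sequence of the two bonds, the blind forecast that C4-O9 would change before C2-C3 along the path has the numbers leaning in its favour: they put C4-O9 ahead, though not by enough on every measure for a firm call.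

Now the shape of the path. The forecast that the path would run in one stage holds: along the path the bonds change in one stage.

One more look at the same two bonds is worth taking on the far side of the saddle point: what remains of them there? At 77% of the stretch of the path in which the bonds change the electronic energy at B3LYP-D3(BJ)/def2-SVP in the gas phase is 28.7 kcal/mol above the minimum at the reactant end of the path, with C2-C3 at 2.05 Å (bond order 0.19), C4-O9 at 2.19 Å (0.05). At 77% of that stretch the path is not yet at its end: the energy there lies 44.1 kcal/mol above the minimum at the product end of the path. The step comes out with a -15.4 kcal/mol reaction energy in electronic energy between the minima at the two ends of the path at B3LYP-D3(BJ)/def2-SVP in the gas phase.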